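A trimethylsilyl group and a methyl group sit on the same carbon, and the next atom along is a ketone carbon that carries a cyclopropyl group: `C[C@@H:9]([C:5](C1CC1)=[O:4])[Si:8](C)(C)C>>C/[CH:9]=[C:5](\C1CC1)[O:4][Si:8](C)(C)C`. The step drawn here, read from left to right, is a 1,3-shift of a silyl group from carbon to oxygen.

In the reactant `C[C@@H:9]([C:5](=[O:4])C1CC1)[Si:8](C)(C)C`, C9 carries four different groups: the methyl group, one hydrogen, the silicon atom Si8 and the carbonyl carbon C5. The structure is drawn with one defined configuration at that centre. Si8 holds three methyl groups besides its bond to C9. C5 has three neighbours: C9, O4 through a double bond, and one carbon of the three-membered ring. O4 is bonded to C5 alone and carries no other group. The cyclopropyl ring is drawn unchanged on both sides of the arrow, and none of its bonds is among those that change.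

Four bonds change between the labelled atoms. Si8-C9 breaks and Si8-O4 forms; the three methyl groups stay on Si8. C9-C5 rises to a double bond, and C5-O4 drops to a single bond.

The product `C/[CH:9]=[C:5](/[O:4][Si:8](C)(C)C)C1CC1` is a silyl enol ether. New in it are the oxygen-silicon bond and the carbon-carbon double bond. C9 now bears the methyl group and its one hydrogen, and C5 bears the cyclopropyl group and O4, with the trimethylsilyl group on O4. As drawn, the methyl group on C9 and O4 on C5 lie on opposite sides of the double bond. C9 now has three neighbours and is no longer a stereocentre.

Both barriers are electronic energies in the gas phase, counted from the reactant at its lowest located minimum, on geometries from B3LYP-D3(BJ)/def2-SVP. At M06-2X/def2-TZVP this step's barrier is 29.4 kcal/mol, at ωB97M-V/def2-TZVP 28.9 kcal/mol: a move by -0.5 kcal/mol. Of its class 83 steps are computed alike: for them that move has a median of -0.6 kcal/mol, and eight of ten lie between -0.9 kcal/mol and -0.4 kcal/mol: this step lies inside that span. Add the class's median to a barrier at M06-2X/def2-TZVP: in eight of ten or more of these steps the sum lay within 0.3 kcal/mol of the barrier at ωB97M-V/def2-TZVP; on a next step of the class allow for as much. For this step too the sum came within the allowance: 28.8 kcal/mol, 0.1 kcal/mol from its barrier at ωB97M-V/def2-TZVP; without the median added the miss is 0.5 kcal/mol; this step is itself among the 83 steps counted.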